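`FC(F)[C:6]#[N+:9][S-:1].C[C:5](C)=[CH:7]c1ncco1`

Look first at the atoms that will react, and at what sits on them. The alkene `C[C:5](C)=[CH:7]c1ncco1` is the same in all four reactions. C5 carries two methyl groups. C7 carries one hydrogen and an oxazole ring. The other partner is a chain of three atoms, C6, N9 and S1, drawn with a triple bond between C6 and N9, a positive charge on N9 and a negative charge on S1.

What has to happen to these atoms? Two bonds form: C6-C7 is one new bond, and S1-C5 is the other. C6-N9 drops to a double bond, and C7-C5 drops to a single bond. Each product is drawn with a new ring of five atoms: three carbons, one nitrogen and one sulfur. You can follow every atom in one example: `FC(F)[C:6]#[N+:9][S-:1].C[C:5](C)=[CH:7]c1ncco1>>C[C:5]1(C)[S:1][N:9]=[C:6](C(F)F)[C@H:7]1c1ncco1`.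

What changes from member to member? One group, and it sits on C6, an atom of the new bond C6-C7. So you have four partners for the same alkene: `FC(F)C#[N+][S-]` in the difluoromethyl member, `C#[N+][S-]` in the hydrogen member, `N#CCC#[N+][S-]` in the cyanomethyl member and `CC#[N+][S-]` in the methyl member.

Now sort them as drawn. In the hydrogen member, C6 carries one hydrogen and no carbon group. The other three members each attach a carbon to C6, and the difference lies in what that carbon bears. It bears two fluorines and a hydrogen in the difluoromethyl member, a cyano group and two hydrogens in the cyanomethyl member, and three hydrogens in the methyl member. You will notice that the fluorines sit on the carbon bonded to C6, while the cyano group stands one carbon away from C6.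

Before any energy, what would you predict from these drawings alone? The forecaster reasoned that a group pulling density out of the partner at C6 should make it react more readily with this alkene. It reasoned that a methyl group should do the opposite. The forecaster thought that a larger group on C6 would come up against the oxazole ring and the hydrogen on C7, and that this contact would raise the barrier. A bare hydrogen on C6 should cost nothing there. The forecaster judged that the hydrogen member would have the lowest barrier of the four. The difluoromethyl member should come next, with two fluorines pulling strongly through a group only a little larger than methyl. The cyanomethyl member should stand third, with a weaker pull from a cyano group one carbon away and a longer, flexible chain adding cost. The methyl member should be the highest, with a donating group of some size and no electronic benefit to offset it.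

Now for the energies. Barriers are counted from the separated molecules; unless something else is named they are given in electronic energy, in the gas phase, at ωB97M-V/def2-TZVP//B3LYP-D3(BJ)/def2-SVP.

How high are the four barriers? The blind forecast that the barriers would rise in the order the hydrogen member, the difluoromethyl member, the cyanomethyl member and the methyl member does not hold: in rising order of the barrier in electronic energy above the separated molecules at ωB97M-V/def2-TZVP//B3LYP-D3(BJ)/def2-SVP in the gas phase: the cyanomethyl member, 6.7 kcal/mol, and the difluoromethyl member, 7.6 kcal/mol, about the same; the methyl member, 10.3 kcal/mol, and the hydrogen member, 11.1 kcal/mol, about the same. The calculation gives a range of 4.4 kcal/mol between the lowest and the highest value of the barrier in electronic energy above the separated molecules at ωB97M-V/def2-TZVP//B3LYP-D3(BJ)/def2-SVP in the gas phase in the series.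

There is a second set of barriers for the same four structures. It has a range of 5.1 kcal/mol between the lowest and the highest value of the barrier in electronic energy above the separated molecules at B3LYP-D3(BJ)/def2-SVP in the gas phase in the series. Within it stand a barrier of 2.0 kcal/mol in electronic energy above the separated molecules at B3LYP-D3(BJ)/def2-SVP in the gas phase for the cyanomethyl member and a barrier of 3.3 kcal/mol in electronic energy above the separated molecules at B3LYP-D3(BJ)/def2-SVP in the gas phase for the difluoromethyl member. Beside them come a barrier of 6.2 kcal/mol in electronic energy above the separated molecules at B3LYP-D3(BJ)/def2-SVP in the gas phase for the methyl member and a barrier of 7.1 kcal/mol in electronic energy above the separated molecules at B3LYP-D3(BJ)/def2-SVP in the gas phase for the hydrogen member.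

Now go to the transition state itself. The charges are IAO charges and the bond orders are of Wiberg's kind, in the IAO basis, at B3LYP-D3(BJ)/def2-SVP.

How far have the two new bonds come at that point? The transition state is early in all four members. C6-C7 has made 31% of its change in bond order at the transition state of the hydrogen member, and S1-C5 has made 28% of its change in bond order. At the transition state of the hydrogen member, C6-C7 and S1-C5 are about equally far along.

What about the two fluorines? C6-C7 has made 31% of its change in bond order at the transition state of the difluoromethyl member, and S1-C5 has made 29% of its change in bond order.

And with the cyano group on the chain? C6-C7 has made 29% of its change in bond order at the transition state of the cyanomethyl member, and S1-C5 has made 32% of its change in bond order. At the transition state of the cyanomethyl member, S1-C5 and C6-C7 are about equally far along.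

And with a plain methyl group on C6? C6-C7 has made 30% of its change in bond order at the transition state of the methyl member, and S1-C5 has made 34% of its change in bond order. At the transition state of the methyl member, S1-C5 and C6-C7 are about equally far along.

Next, the charges on the reacting carbons. At C7 the calculation has a charge of -0.21 e on C7 at the transition state of the hydrogen member and a charge of -0.22 e on C7 at the transition state of the methyl member. At C5 you find a charge of 0.08 e on C5 at the transition state of the hydrogen member and a charge of 0.06 e on C5 at the transition state of the methyl member.

What sits on C6, the atom that bears the varied group? The calculation places a charge of -0.03 e on C6 at the transition state of the hydrogen member and a charge of 0.08 e on C6 at the transition state of the difluoromethyl member. Alongside stand a charge of 0.13 e on C6 at the transition state of the cyanomethyl member and a charge of 0.15 e on C6 at the transition state of the methyl member.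

Does the charge on C6 go along with the barrier?

Among the four members, in two of the three pairs that differ in both, the lower barrier in electronic energy above the separated molecules at ωB97M-V/def2-TZVP//B3LYP-D3(BJ)/def2-SVP in the gas phase goes with the more positive charge on C6 at the transition state, in the other one with the more negative: the two do not go one way together; in one further pair the barrier differs though that charge does not.

Now the reaction energies. In rising order of the reaction energy in electronic energy between the separate, relaxed molecules of the two sides at ωB97M-V/def2-TZVP//B3LYP-D3(BJ)/def2-SVP in the gas phase: the cyanomethyl member, -56.6 kcal/mol, and the difluoromethyl member, -55.8 kcal/mol, about the same; the hydrogen member, -49.1 kcal/mol; the methyl member, -46.3 kcal/mol.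

Does the reaction energy go along with the barrier here?

Among the four members, in every pair that differs in both, the lower barrier in electronic energy above the separated molecules at ωB97M-V/def2-TZVP//B3LYP-D3(BJ)/def2-SVP in the gas phase goes with the lower reaction energy between the separate, relaxed molecules of the two sides.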